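How high does the energy climb when one aromatic ring is driven past its neighbour through the plane of the pair? The drawing comes first, and the numbers follow from it. Case A is `[cH:9]1[c:1]([c:7]([C:3]#N)c(=O)[nH]c1-c1cc2ccccc2cc1)-[c:10]1[c:2]2c(cc[cH:5]1)ccc[cH:8]2`: a pyridone ring, its nitrogen bearing a hydrogen and its carbonyl carbon bonded to C7, joined through C1 to C10 of a naphthalene. A further naphthalene sits on the ring carbon beside that nitrogen, at a distance from the moving part. Case B is `c1cc([cH:12][c:14](-[c:13]2[cH:17]ccc3[c:15]2nccc3)[c:11]1[C:18]#N)[C@@H](OCc1ccc(cc1)C#N)c1n(cnc1)C`: a benzene ring joined through C14 to C13 of a quinoline, with a stereocentre on the ring carbon para to C11 that bears a methylimidazole and a benzyl ether ending in a cyanophenyl ring. Each shows a rotation around the bond linking two aromatic rings, through the plane. Each axis joins a separate ring to a fused pair of rings, and each is a single bond between ring carbons. Both geometries and energies stem from a neural network potential, OrbMol v2. The flanking atoms are read next, a pair on each side of the axis. Next to the axis of case A, C9 bears a hydrogen, C7 bears a cyano group, C5 bears a hydrogen and C2 belongs to a fused ring. Of the four atoms beside the axis of case B, C11 bears a cyano group, C12 bears a hydrogen, C15 belongs to a fused ring and C17 bears a hydrogen. The two sets are alike in kind, atom for atom. The difference lies a bond further out. C7 of case A has the carbonyl carbon as its ring neighbour, while C11 of case B has a ring carbon bearing hydrogen. C2 of case A is bonded to the carbon bearing H8, whereas C15 of case B is bonded to a bare ring nitrogen. Case A is taken first. In the flat form of case A C7 lines up with C5, and C9 with C2. Values are gas-phase electronic energy, measured from the starting minimum. The turn passes over a saddle point 18.8 kcal/mol above the start for case A. One starting conformer of each molecule was followed. At the top the twist about C1-C10 of case A comes to 11°; it is about 60° at the outset and about 60° at the finish. The torsion C7-C1-C10-C2 of case A is 164° at the top. At the top, where C7 of case A meets C5, C3···H5 is down to 2.11 Å. Where C9 of case A passes C2, the nearest approach is H9···H8 at 1.68 Å. C1-C10 of case A reads 1.50 Å at the top, against 1.49 Å at the outset and 1.49 Å at the finish. The angle C1-C10-C5 of case A goes from 119° at the outset to 118° at the top and to 119° at the finish. End minus start of case A comes to 0.2 kcal/mol, and the two count as level. The potential approximates ωB97M-V with def2-TZVPD. Case B is taken next. Going through the plane brings C11 of case B past C17 and C12 past C15. Its path crosses a saddle point 10.2 kcal/mol above the start for case B. The twist about C14-C13 of case B moves from about 55° through 2° at the top to about 55°. Each molecule has one located saddle point here, and more may exist. Where C11 of case B passes C17, C18···H17 closes to 2.07 Å at the top. In the place held by the carbon bearing H8 in case A, case B has the ring nitrogen. The step of case B ends 2.2 kcal/mol above its start. Case A has the higher barrier, 8.6 kcal/mol above that of case B. Away from the axis, case A carries a pyridone carbonyl and a further naphthalene, and case B an imidazole and a benzyl ether. These are different molecules, so a gap in barrier need not come from the axis alone.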